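The step to judge is `[H]\[N:2]=[C:4](C)/C(C)=N\[C:6](C)=[CH:7]\[CH3:5]>>CC1=N[C:6](C)([CH:7]=[CH2:5])[C:4]1(C)[NH2:2]`.

The forecaster thought of an intramolecular ene reaction at first sight. Read off the drawing, H5 leaves C5 and lands on N2, while C4 and C6 become bonded. So C5-H5 breaks, N2-H5 forms and C4-C6 forms. C6-C7 drops to a single bond, C5-C7 rises to a double bond and C4-N2 drops to a single bond. At the transition state the reacting atoms form a ring of six atoms. C4 and C6 are already linked through one carbon and one nitrogen. The new bond C4-C6 closes a four-membered ring in the product, and C4 and C6 each carry a methyl group.

What would such a tether do to the step? The forecaster reasoned that the short link would compress the six-atom array and leave it poorly aligned. It judged that the two quaternary carbons would push the barrier up further. The forecaster thought ene reactions of unactivated partners slow, and it expected the four-membered ring to add to that barrier. And the shape of the crossing point? The forecaster reasoned that the small ring would offset the gain from the two new bonds. It expected a late, product-like transition state. C4-C6 should be fairly short by then, and C5-H5 should be substantially stretched.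

Each of these claims needs its own test. A sceptic starts with the crossing point itself: is there one, and does it join these two ends directly? The calculation finds a single imaginary frequency of 1372i cm-1. The path runs in one stage. What moves in that mode? C5-H5 makes up 51% of the stretching of the three forming and breaking bonds in the imaginary mode, and N2-H5 makes up 48% of the stretching of the three forming and breaking bonds in the imaginary mode. C4-C6 makes up 1% of the stretching of the three forming and breaking bonds in the imaginary mode.

How high is the crossing? Energies are given in electronic energy at B3LYP-D3(BJ)/def2-SVP in the gas phase, unless something else is named, and a barrier is counted from the minimum at the reactant end of the path. One answer is a barrier in electronic energy above the minimum at the reactant end of the path at M06-2X/def2-TZVP//B3LYP-D3(BJ)/def2-SVP in the gas phase that comes to 55.7 kcal/mol. A second answer is a barrier in electronic energy above the minimum at the reactant end of the path at ωB97M-V/def2-TZVP//B3LYP-D3(BJ)/def2-SVP in the gas phase that comes to 55.7 kcal/mol. Third comes a barrier in electronic energy above the minimum at the reactant end of the path at B3LYP-D3(BJ)/def2-SVP in the gas phase that comes to 51.3 kcal/mol. The blind forecast of 43.0 kcal/mol for the barrier in electronic energy above the minimum at the reactant end of the path at B3LYP-D3(BJ)/def2-SVP in the gas phase was 8.3 kcal/mol too low.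

How do the two ends of the path compare in energy? The step carries a 13.9 kcal/mol reaction energy in electronic energy between the minima at the two ends of the path at B3LYP-D3(BJ)/def2-SVP in the gas phase.

Now the distances, and a distance needs a yardstick. The yardstick comes from C4-C6 measuring 1.62 Å at the product end of the path, and the calculation sets against it C4-C6 measuring 2.21 Å at the transition state. The forecast of 2.05 Å for C4-C6 was 0.16 Å too short.

What about the hydrogen as it departs from carbon? The calculation traces C5-H5 measuring 1.10 Å at the reactant end of the path, then C5-H5 measuring 1.50 Å at the transition state. On this distance, the forecast of 1.40 Å for C5-H5 was 0.10 Å too short, which counts as a hit. For the new bond to nitrogen there is N2-H5 measuring 1.27 Å, set beside N2-H5 measuring 1.02 Å at the product end of the path.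

Has charge moved on the hydrogen and the atom that receives it? The bond orders are of Wiberg's kind, in the IAO basis and the charges are IAO charges. The calculation places 0.14 e on H5 at the reactant end of the path, then 0.20 e on H5 at the transition state. Alongside stand -0.42 e on N2 at the reactant end of the path, then -0.46 e on N2 at the transition state.

Lengths of different bonds cannot be laid on one scale, so what has to be known next is how far each bond has changed in bonding terms. The three bonds being made or broken show a C4-C6 bond order of 0.31, an N2-H5 bond order of 0.51 and a C5-H5 bond order of 0.37. The bonds that shift in order show a C6-C7 bond order of 1.44, a C5-C7 bond order of 1.38 and a C4-N2 bond order of 1.43.

Set against their full change, where do the three stand? C4-C6 stands at 35% of its change in bond order, while N2-H5 stands at 55% of its change in bond order. C5-H5 stands at 61% of its change in bond order. At the transition state, C4-C6 is less advanced than N2-H5, and at the transition state, C4-C6 is less advanced than C5-H5. The three forming and breaking bonds have made 50% of their change in bond order on average at the transition state.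

Which way does the whole structure lean? The blind forecast that the transition state would be late does not hold: the transition state is central.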